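`[CH2:7]=[CH:1][CH:4]=[CH2:3].CC(=O)/[CH:8]=[CH:6]/C(F)(F)F`

Six atoms make up the ring in which the bonds change: C7, C1, C4 and C3 from the diene `[CH2:7]=[CH:1][CH:4]=[CH2:3]`, and C8 and C6 from its partner `CC(=O)/[CH:8]=[CH:6]/C(F)(F)F`. Going around that ring, C7 and C3 are the two methylene ends of the diene, and C1 and C4 are its two inner carbons. C8 and C6 are the two carbons of the partner's double bond. C8 carries the acetyl group and C6 carries the trifluoromethyl group, trans to each other as drawn. The two ends of the diene are alike; the two ends of the partner's double bond are not. The labels fix the pairing, and the whole change reads `[CH2:7]=[CH:1][CH:4]=[CH2:3].CC(=O)/[CH:8]=[CH:6]/C(F)(F)F>>CC(=O)[C@H:8]1[CH2:7][CH:1]=[CH:4][CH2:3][C@@H:6]1C(F)(F)F`.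

Two new bonds form, C7-C8 and C3-C6. Those two closures turn two open chains into a six-membered ring. C1-C4 rises to a double bond. C7-C1 drops to a single bond, C4-C3 drops to a single bond and C8-C6 drops to a single bond. In the drawn product the acetyl group and the trifluoromethyl group stand on neighbouring ring carbons, C8 and C6, and the ring double bond is C1-C4.

So where is the fork? Both paths make the same two bonds and end in the same drawn product, `CC(=O)[C@H]1CC=CC[C@@H]1C(F)(F)F`. They go by two names: one is the exo path, the other the endo path, and in both transition states the acetyl carbonyl group is s-cis to the reacting C8-C6 double bond. For anyone planning this reaction, three questions are open. How far have the new bonds come at each transition state? How high is each barrier from the shared start? And which features of the two transition states tell them apart?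

Follow the exo path from the separated molecules: C7 closes on C8 and C3 closes on C6, inside the ring of six atoms. The endo path closes the same two bonds in the same ring. To gauge progress along the two paths, by bond order is meant the Wiberg bond order in the IAO basis, by charge the IAO charge, at B3LYP-D3(BJ)/def2-SVP. In the calculation, the transition state is early in both paths.

Next comes the height of each path, and for that the level is ωB97M-V/def2-TZVP//B3LYP-D3(BJ)/def2-SVP in the gas phase and the energies are given in electronic energy, unless something else is named; a barrier is counted from the separated molecules. Each path has its barrier: the barrier in electronic energy above the separated molecules at ωB97M-V/def2-TZVP//B3LYP-D3(BJ)/def2-SVP in the gas phase on the endo path, 13.4 kcal/mol, and that on the exo path, 13.6 kcal/mol, are about the same. Set against each other, the barrier in electronic energy above the separated molecules at ωB97M-V/def2-TZVP//B3LYP-D3(BJ)/def2-SVP in the gas phase of the exo path and that of the endo path lie 0.2 kcal/mol apart, which counts as about the same. On the verdict, the endo path and the exo path lie too close to name a winner.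

What about the ring itself at the two saddle points, its forming bonds and the charges on its four reacting end carbons? The two paths are about the same in the mean share of their change in bond order that the two forming bonds have made, the charge on C7, the charge on C3, the charge on C8, the charge on C6 and the synchronicity, all at the transition state.

And the finished ring at the end of each path? For the product side, the reaction energy in electronic energy between the separate, relaxed molecules of the two sides at ωB97M-V/def2-TZVP//B3LYP-D3(BJ)/def2-SVP in the gas phase on the endo path, -49.8 kcal/mol, and that on the exo path, -49.8 kcal/mol, are about the same.

One more pair of barriers comes from the method behind the optimised structures, and the reader can set it beside the first pair: the barrier in electronic energy above the separated molecules at B3LYP-D3(BJ)/def2-SVP in the gas phase on the endo path, 6.4 kcal/mol, and that on the exo path, 6.6 kcal/mol, are about the same.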